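Two bonds have to be made and one has to be broken in `C[C:1]#[CH:8].CC(=O)OC[S:9][OH:7]>>CC(=O)OC[S@@:9](/[CH:8]=[CH:1]/C)=[O:7]`: C1-H7 forms, C8-S9 forms and O7-H7 breaks. Read the drawing from the left. The first partner is the alkyne `[CH:8]#[C:1]C`, with its methyl group on C1 and a hydrogen on the end carbon C8. The second partner, `CC(=O)OC[S:9][OH:7]`, carries an acetoxymethyl group on S9, and S9 holds O7, which holds H7. H7 leaves O7 and ends on C1, while S9 takes hold of C8. O7 stays on S9 and is drawn as the doubly bonded oxygen of the product, `C/[CH:1]=[CH:8]/[S@@:9](=[O:7])COC(C)=O`. C1 and C8, joined by a triple bond in the alkyne, are joined by a double bond there.

The step drawn here, read from left to right, is a syn addition of a sulfenic acid to an alkyne over five centres, giving the vinyl sulfoxide.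

A chemist planning this step wants one figure for it, yet one saddle point can be quoted as several figures. How high is the climb? In which kind of energy is it quoted, and from which zero is it counted?

One convention comes before any figure: unless the sentence names something else, read every energy as electronic energy at ωB97M-V/def2-TZVP on geometries from B3LYP-D3(BJ)/def2-SVP in the gas phase and every barrier as measured from the separated molecules. The plain climb comes out as a 23.9 kcal/mol barrier at ωB97M-V/def2-TZVP//B3LYP-D3(BJ)/def2-SVP in the gas phase, in electronic energy, above the separated molecules.

Now the corrections, one at a time. With zero-point energy in the count, the step carries a 22.4 kcal/mol barrier at ωB97M-V/def2-TZVP//B3LYP-D3(BJ)/def2-SVP in the gas phase, in electronic energy with zero-point energy, above the separated molecules. Next in line stands a 21.8 kcal/mol barrier at ωB97M-V/def2-TZVP//B3LYP-D3(BJ)/def2-SVP in the gas phase, in enthalpy, above the separated molecules. Free energy is the figure a practical reader looks for, and the calculation places the step at a 33.2 kcal/mol barrier at ωB97M-V/def2-TZVP//B3LYP-D3(BJ)/def2-SVP in the gas phase, in free energy (harmonic, 1 atm), above the separated molecules. A different treatment of the low modes gives a 33.9 kcal/mol barrier at ωB97M-V/def2-TZVP//B3LYP-D3(BJ)/def2-SVP in the gas phase, in free energy (low modes after Grimme, 1 atm), above the separated molecules.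

A standard state is the agreed concentration or pressure of each species to which a free energy is referred. With the standard state changed, the harmonic route yields a 31.3 kcal/mol barrier at ωB97M-V/def2-TZVP//B3LYP-D3(BJ)/def2-SVP in the gas phase, in free energy (harmonic, 1 M), above the separated molecules. The low-mode route yields a 32.0 kcal/mol barrier at ωB97M-V/def2-TZVP//B3LYP-D3(BJ)/def2-SVP in the gas phase, in free energy (low modes after Grimme, 1 M), above the separated molecules.

These figures share one zero, the separated molecules. The two molecules can also meet and sit as a complex ahead of the saddle point, and that complex is the minimum at the reactant end of the path. How far apart do the two zeros lie? Counted from the complex of the two partners the barrier in electronic energy at B3LYP-D3(BJ)/def2-SVP in the gas phase is 6.1 kcal/mol higher than counted from the separated molecules. One caution: in a basis of this size each partner borrows the other's basis functions once the two are close, which lowers the complex and the transition state by a few kcal/mol against the separated molecules (basis-set superposition).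

Take the complex as the zero. The step then shows a 28.0 kcal/mol barrier at ωB97M-V/def2-TZVP//B3LYP-D3(BJ)/def2-SVP in the gas phase, in electronic energy, above the complex of the two partners. Its free-energy counterpart is a 27.2 kcal/mol barrier at ωB97M-V/def2-TZVP//B3LYP-D3(BJ)/def2-SVP in the gas phase, in free energy (low modes after Grimme, 1 atm), above the complex of the two partners.

Where does the step lead? The step shows a -17.1 kcal/mol reaction energy at ωB97M-V/def2-TZVP//B3LYP-D3(BJ)/def2-SVP in the gas phase, in electronic energy, between the minima at the two ends of the path. The path shows a -12.1 kcal/mol reaction energy at B3LYP-D3(BJ)/def2-SVP in the gas phase, in electronic energy, between the minima at the two ends of the path.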